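In `COC[C:5]1=[CH:6][C:8](=O)[C@@H:7]1C#N>>COC/[C:5]([CH:6]=[C:8]=O)=[CH:7]\C#N`, a cyano group sits on C7, a methoxymethyl group sits on the adjacent ring carbon C5, and the ketone oxygen sits on C8. As drawn, from left to right, this step is an electrocyclic ring opening of a cyclobutenone to a vinylketene. The reactant is a four-membered ring that carries one carbon-carbon double bond and one ketone carbonyl, and it has a single stereocentre. The product is an open-chain isomer with a ketene unit on one arm and a cyano-bearing alkene on the other. The bond that breaks is C8-C7, which joins the carbonyl carbon to the carbon bearing the cyano group. No two atoms that stood apart in the ring become bonded in the product, because each new double bond lies over an existing link. C5-C6 drops to a single bond. C5-C7 rises to a double bond, and C6-C8 rises to a double bond. C8, a ketone carbon in the ring, becomes the central carbon of the ketene, with one double bond to C6 and one to oxygen. C6, a ring alkene carbon in the reactant, becomes the ketene carbon that bears hydrogen. C7 is an alkene carbon in the product, and the stereocentre of the reactant is gone. As drawn, the cyano group and the methoxymethyl group stand cis across C5-C7. A single level serves throughout, B3LYP-D3(BJ)/def2-SVP in the gas phase, for geometries and harmonic frequencies too; both reaction energies are taken between the minima at the two ends of the path, the reactant side's energy being taken off the product side's; in this class one molecule becomes another. A correction of -0.7 kcal/mol leads from this step's reaction energy of -9.0 kcal/mol in electronic energy to -9.7 kcal/mol with zero-point energy. Zero-point energy is what vibrations hold even at absolute zero; the number of molecules stays the same, so no free motion is traded for vibration: the correction comes from vibrations that have grown stiffer or softer. Whatever the class, over 550 computed steps in which one molecule becomes another, the largest with 23 non-hydrogen atoms, the corrections have their median at +0.3 kcal/mol; -1.0 kcal/mol to +2.1 kcal/mol holds four in five; for any such step of a class not counted here the electronic reaction energy stands as the estimate; margin 1.8 kcal/mol. Set apart as this class, 127 counted steps show a median correction of -0.9 kcal/mol, with -1.3 kcal/mol to -0.5 kcal/mol for four in five; the step told here stands inside that range. To estimate the reaction energy with zero-point energy of a further step of this class, take 0.9 kcal/mol off its electronic reaction energy and allow 0.4 kcal/mol, as far as that range reaches from the median; both margins are on the correction between the two kinds of energy, neither on the level's own error. This step by the coarser rule: -9.0 kcal/mol unchanged, against -9.7 kcal/mol from the calculation, a gap of 0.7 kcal/mol, inside that rule's margin of 1.8 kcal/mol. Worked with the class's median, -9.0 kcal/mol less 0.9 kcal/mol comes to -9.9 kcal/mol, 0.2 kcal/mol from the computed -9.7 kcal/mol, inside the class's margin of 0.4 kcal/mol; of the two the class's rule lands nearer.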